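One bond has to be made and one broken in `CC(C)O/[C:4](=[CH:8]/[N-:10][N+:5]#[C:9]C)[CH3:6]>>CC(C)O[C:4](/[CH:8]=[N:10]\[N:5]=[CH:9]\C)=[CH2:6]`: H6-C9 forms and H6-C6 breaks. C6 is the methyl carbon on C4, and C4 also carries the isopropoxy group and a double bond to C8. From C8 the chain runs on through N10, with a formal negative charge, to N5, with a formal positive charge. N5 is drawn with a triple bond to C9, which bears a methyl group. Counted along this chain, C6, C4, C8, N10, N5 and C9 are six atoms, and H6 travels from one end to the other. The drawn product carries no formal charges: C6-C4 rises to a double bond, C4-C8 drops to a single bond, C8-N10 rises to a double bond, and N5-C9 is drawn double where the reactant has it triple.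

As drawn, from left to right, this step is a [1,6] shift of hydrogen from a methyl group, cis to the dipole on the far carbon of the vinyl group, to the nitrile carbon of an N-vinyl nitrile imine, giving an azine. This shift is one of two rival steps of this nitrile imine, and this calculation does not show it to beat the other, ring closure to a 4H-pyrazole.

The saddle point of this step and the minima on both sides were optimised at B3LYP-D3(BJ)/def2-SVP, and every other level is a single point on those geometries. How high is the barrier to taking H6 from C6 to C9 at each level? What does leaving the level of the optimisation do to that number, and what does it do to the energy of the whole step? For what comes next, energies are given in electronic energy at B3LYP-D3(BJ)/def2-SVP in the gas phase and a barrier is counted from the minimum at the reactant end of the path, unless something else is named.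

Going over to the first single-point level, set against B3LYP-D3(BJ)/def2-SVP, PBE0-D3(BJ)/def2-TZVP//B3LYP-D3(BJ)/def2-SVP moves the barrier, counted from the minimum at the reactant end of the path, by 0.9 kcal/mol: the two values count as about the same; both barriers are in electronic energy in the gas phase. Going on to the second, set against B3LYP-D3(BJ)/def2-SVP, ωB97M-V/def2-TZVP//B3LYP-D3(BJ)/def2-SVP raises the barrier, counted from the minimum at the reactant end of the path, by 1.8 kcal/mol; both barriers are in electronic energy in the gas phase. As for the height of the saddle point itself, the barrier in electronic energy above the minimum at the reactant end of the path in the gas phase, always with the saddle point and the minima on both sides as optimised at B3LYP-D3(BJ)/def2-SVP, comes to 19.3 kcal/mol at B3LYP-D3(BJ)/def2-SVP, 18.4 kcal/mol at PBE0-D3(BJ)/def2-TZVP and 21.1 kcal/mol at ωB97M-V/def2-TZVP.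

There remains the azine `C=C(/C=N\N=C\C)OC(C)C`, set against the reactant `CC#[N+][N-]/C=C(\C)OC(C)C`. The calculation assigns the step a -21.2 kcal/mol reaction energy at B3LYP-D3(BJ)/def2-SVP in the gas phase, in electronic energy, between the minima at the two ends of the path. Next comes a -22.1 kcal/mol reaction energy at PBE0-D3(BJ)/def2-TZVP//B3LYP-D3(BJ)/def2-SVP in the gas phase, in electronic energy, between the minima at the two ends of the path. The third entry for this step is a -28.5 kcal/mol reaction energy at ωB97M-V/def2-TZVP//B3LYP-D3(BJ)/def2-SVP in the gas phase, in electronic energy, between the minima at the two ends of the path.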